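Which bonds have to be made and broken, between which labelled atoms, in `COC(=O)[c:3]1[n:11][n:7][cH:6][n:9][n:8]1.CS[C:5]#[C:1]C>>COC(=O)[C@@:3]12[N:11]=[N:7][C@@H:6]([N:9]=[N:8]1)[C:5](SC)=[C:1]2C`, and what barrier does this step carry?

The step drawn here, read from left to right, is a Diels-Alder reaction of an azine with an alkyne.

Two bonds have to be made, C3-C1 and C6-C5, and no bond has to be broken outright. One partner, `COC(=O)[c:3]1[n:11][n:7][cH:6][n:9][n:8]1`, is a six-membered ring of two carbons and four nitrogens, with the atoms in the order C3, N11, N7, C6, N9, N8. C3 bears a methyl ester group through its carbonyl carbon, and C6 bears a hydrogen. The other partner, `C[C:1]#[C:5]SC`, is an alkyne whose triple bond C1-C5 carries a methyl group on C1 and a methylthio group, attached through sulfur, on C5. The new bond C3-C1 joins the ester-bearing ring carbon to the methyl-bearing alkyne carbon, and the new bond C6-C5 joins the hydrogen-bearing ring carbon to the sulfur-bearing alkyne carbon. C1-C5 drops to a double bond. In the ring, C3-N8, C3-N11, N9-C6 and N7-C6 each drop to a single bond, while N8-N9 and N11-N7 each rise to a double bond. In the product `COC(=O)[C@:3]12[N:8]=[N:9][C@H:6]([N:7]=[N:11]1)[C:5](SC)=[C:1]2C`, C3 and C6 are bridgeheads linked by three bridges of two atoms each: N11 and N7, N8 and N9, C1 and C5.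

Each barrier stands above the separated molecules; the barriers told here are electronic energies, all at B3LYP-D3(BJ)/def2-SVP; every structure stays as optimised in the gas phase; a solvent model changes the energy alone. This step's barrier stands at 11.7 kcal/mol in a conductor-like polarizable continuum model of acetonitrile and at 14.1 kcal/mol in the SMD (solvation model based on density) continuum model of acetonitrile: the change of model shifts the barrier by +2.4 kcal/mol. Looking at all 57 counted steps of this class, eight of ten shifts lie from +1.4 kcal/mol to +2.5 kcal/mol, around a median of +2.0 kcal/mol; this step is one of the counted; it lies within that span. Turning to a further step of this class, to get the barrier in the SMD model of acetonitrile, add 2.0 kcal/mol to the one in the conductor-like model of acetonitrile, plus or minus 0.6 kcal/mol, the span's greatest distance from the median; what the margin covers is the shift's spread among the counted steps, not a model's error. This step's barrier by the rule is 11.7 kcal/mol plus 2.0 kcal/mol, which is 13.7 kcal/mol; in the SMD model of acetonitrile the calculation finds 14.1 kcal/mol, and that leaves 0.4 kcal/mol, inside the margin; had nothing been added, 2.4 kcal/mol would lie between the two.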